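In a case like this, the structures as drawn already locate the variable. The ethyl member is drawn as `CC/[CH:8]=[N+:3](/C)[CH2-:2].c1cncc([C:1]#[CH:5])c1>>CC[C@@H:8]1[N:3](C)[CH2:2][C:1](c2cccnc2)=[CH:5]1`. The acetyl member starts from `[CH2-:2]/[N+:3](C)=[CH:8]\[C:9](C)=[O:6]` and meets the same alkyne, `[CH:5]#[C:1]c1cccnc1`. In both ylides C2 is an unsubstituted methylene end with the formal negative charge, N3 carries a methyl group and the formal positive charge, and C8 carries the group that varies. On the alkyne, C1 bears the pyridine ring and C5 bears hydrogen. Two bonds form, C8-C5 and C2-C1. The product contains a five-membered ring. The varied group therefore sits directly on an atom that gains a bond.

The forecaster reasoned that the acetyl group would pull electron density from the ylide into its oxygen. It reasoned that this delocalisation would lower the separated ylide and be partly lost at the transition state as C8 pyramidalises. The forecaster expected the ethyl group to leave the charge on the terminal carbons with no conjugation to give up. The forecaster concluded that the ethyl member should have the lower barrier by a gap of its own estimate.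

The level is ωB97M-V/def2-TZVP//B3LYP-D3(BJ)/def2-SVP in the gas phase and the energies are given in electronic energy, unless something else is named; a barrier is counted from the separated molecules. The blind forecast that the ethyl member would have the lower barrier holds: the barrier in electronic energy above the separated molecules at ωB97M-V/def2-TZVP//B3LYP-D3(BJ)/def2-SVP in the gas phase for the ethyl member, 1.1 kcal/mol, is lower than that for the acetyl member, 5.7 kcal/mol. On the size of the gap, the blind forecast of 3.0 kcal/mol for the gap by which the ethyl member would lie below the other, both barriers taken in electronic energy above the separated molecules at ωB97M-V/def2-TZVP//B3LYP-D3(BJ)/def2-SVP in the gas phase, came out 1.6 kcal/mol too small, which counts as a hit. Between the two members, the barrier in electronic energy above the separated molecules at ωB97M-V/def2-TZVP//B3LYP-D3(BJ)/def2-SVP in the gas phase of the ethyl member lies 4.6 kcal/mol below that of the acetyl member.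

The transition states can now be taken bond by bond. The varied group stands on C8. The bond to examine now is C8-C5, the new bond at that atom. C8-C5 at the transition state of the ethyl member, 2.41 Å, is longer than that bond at the transition state of the acetyl member, 2.33 Å. At the methylene end of the ylide the bond in question is C2-C1. C2-C1 at the transition state of the acetyl member, 2.38 Å, is shorter than that bond at the transition state of the ethyl member, 2.68 Å. Within each saddle point the two distances compare directly: C8-C5 at the transition state of the acetyl member, 2.33 Å, is shorter than C2-C1, 2.38 Å, and C2-C1 at the transition state of the ethyl member, 2.68 Å, is longer than C8-C5, 2.41 Å.

By bond order is meant the Wiberg bond order in the IAO basis, at B3LYP-D3(BJ)/def2-SVP. How evenly do C8-C5 and C2-C1 develop? The synchronicity at the transition state of the ethyl member, 0.77, is smaller than that at the transition state of the acetyl member, 0.95. As for the progress of the two bonds, the mean share of their change in bond order that the two forming bonds have made at the transition state of the acetyl member, 25%, is larger than that at the transition state of the ethyl member, 16%, and the transition state is early in both members. The step ends at the closed ring, and the reaction energy in electronic energy between the separate, relaxed molecules of the two sides at ωB97M-V/def2-TZVP//B3LYP-D3(BJ)/def2-SVP in the gas phase for the ethyl member, -86.6 kcal/mol, is lower than that for the acetyl member, -71.7 kcal/mol.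

Does the C2-C1 distance at the transition state go along with the barrier here?

In this pair the lower barrier in electronic energy above the separated molecules at ωB97M-V/def2-TZVP//B3LYP-D3(BJ)/def2-SVP in the gas phase goes with the longer C2-C1 distance at the transition state.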